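How far does the barrier of `C[CH:2](CC(N)=O)[C:8]#[N:4]>>C[CH:2](CC(N)=O)[N+:4]#[C-:8]` shift between two kinds of calculation, and what do I allow for on a next step of its kind?

C2-N4 is the bond to be made, and C2-C8 is the bond to be broken. A carbon-nitrogen bond forms and a carbon-carbon bond breaks: this pattern the step shares with the other members of its class, steps that start from one molecule, all from two public data sets, all recomputed alike. Of a structure only the changing bonds, and which of them have an atom in common, decide on membership; 10 non-hydrogen atoms is the largest member's size.

Let us take the drawing slowly. The reactant is a single open-chain molecule, a nitrile that also carries a primary amide group, and it has no ring. C2 is its branching carbon. It bears one hydrogen, a methyl group, a methylene group leading on to the amide carbon, and the cyano group. The cyano group is attached to C2 through its carbon, C8. Its nitrogen, N4, is the terminal atom, triply bonded to C8 and formally uncharged as drawn. C2 is the one atom shared by the two changing bonds, and N4 and C8 are direct neighbours.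

The product is the isonitrile, and what is new in it is the C2-N4 bond. N4 now bears C2 and C8 and carries a formal positive charge. C8 is now the terminal atom, bonded to N4 alone, and carries a formal negative charge.

The geometries come from B3LYP-D3(BJ)/def2-SVP; the barriers, electronic energies in the gas phase, count from the minimum at the reactant end of the path. Between B3LYP/def2-SVP and B3LYP-D3(BJ)/def2-SVP this step's barrier moves by -0.4 kcal/mol: from 62.3 kcal/mol to 61.9 kcal/mol. That move has a median of -0.3 kcal/mol in its class (297 steps computed alike) and runs from -1.0 kcal/mol to +0.4 kcal/mol in eight of ten: this step lies inside that span. In the median the class hardly moves, by -0.3 kcal/mol: what matters is the allowance; the barrier at B3LYP-D3(BJ)/def2-SVP of a next step computed alike is estimated by its barrier at B3LYP/def2-SVP with the class's median added, give or take 0.7 kcal/mol: it held in eight of ten or more of these steps. With nothing added this step's barriers at B3LYP/def2-SVP and at B3LYP-D3(BJ)/def2-SVP lie 0.4 kcal/mol apart; with the median added the sum reads 62.0 kcal/mol and misses by 0.1 kcal/mol: within the allowance. This step belongs to the 297 steps counted.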